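The bonds that have to be made in `CC[C:4]#[N+:2][CH2-:1].C[C:7]#[C:9]c1ccccc1Cl>>CC[C:4]1=[N:2][CH2:1][C:7](C)=[C:9]1c1ccccc1Cl` are C4-C9 and C1-C7, and the drawing breaks none. Reading the left side, C1 is the methylene end of the first partner and carries the formal negative charge. N2 carries the formal positive charge, and C4, the carbon at the far end of the chain, bears the ethyl group. In the alkyne, C7 bears the methyl group and C9 bears the chlorophenyl group. The drawing fixes the pairing: C4 meets C9, and C1 meets C7. The product is a five-membered ring that holds N2 and both alkyne carbons, with C9-C7 and N2-C4 each drawn triple on the left and double in the ring. As drawn, from left to right, this step is a 1,3-dipolar cycloaddition of a nitrile ylide to an alkyne.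

The saddle point and the minima on both sides were optimised at B3LYP-D3(BJ)/def2-SVP in gas phase. Each other level discussed in this case is a single point on those structures. Two questions stay open. How high is the barrier at each level, and how far does each value lie from the one at the geometry's own level? The reaction energy raises the same question for the other end of the path.

We begin at home: what follows is electronic energy at B3LYP-D3(BJ)/def2-SVP in the gas phase, with each barrier counted from the separated molecules, wherever nothing else is named. For the step as a whole, the calculation finds a barrier of 3.7 kcal/mol in electronic energy above the separated molecules at B3LYP-D3(BJ)/def2-SVP in the gas phase. The ring product then stands at a -91.4 kcal/mol reaction energy in electronic energy between the separate, relaxed molecules of the two sides at B3LYP-D3(BJ)/def2-SVP in the gas phase.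

The first single point retains the functional of the geometry and changes only the basis set, and it yields a barrier of 3.1 kcal/mol in electronic energy above the separated molecules at B3LYP-D3(BJ)/6-31G(d)//B3LYP-D3(BJ)/def2-SVP in the gas phase. For the ring product, this single point returns a -94.1 kcal/mol reaction energy in electronic energy between the separate, relaxed molecules of the two sides at B3LYP-D3(BJ)/6-31G(d)//B3LYP-D3(BJ)/def2-SVP in the gas phase. Going from B3LYP-D3(BJ)/def2-SVP to B3LYP-D3(BJ)/6-31G(d)//B3LYP-D3(BJ)/def2-SVP, in electronic energy in the gas phase, moves the barrier, counted from the separated molecules, by 0.6 kcal/mol: the two values count as about the same.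

Now the functional changes, while the basis set of the geometry stays in place. This second functional gives a barrier of 6.5 kcal/mol in electronic energy above the separated molecules at ωB97X-D/def2-SVP//B3LYP-D3(BJ)/def2-SVP in the gas phase. With it comes a -100.1 kcal/mol reaction energy in electronic energy between the separate, relaxed molecules of the two sides at ωB97X-D/def2-SVP//B3LYP-D3(BJ)/def2-SVP in the gas phase. Going from B3LYP-D3(BJ)/def2-SVP to ωB97X-D/def2-SVP//B3LYP-D3(BJ)/def2-SVP, in electronic energy in the gas phase, raises the barrier, counted from the separated molecules, by 2.8 kcal/mol.

The last single point keeps the second functional and changes the basis set, and it arrives at a barrier of 8.9 kcal/mol in electronic energy above the separated molecules at ωB97X-D/def2-TZVP//B3LYP-D3(BJ)/def2-SVP in the gas phase. The ring product here has a -94.3 kcal/mol reaction energy in electronic energy between the separate, relaxed molecules of the two sides at ωB97X-D/def2-TZVP//B3LYP-D3(BJ)/def2-SVP in the gas phase. Going from B3LYP-D3(BJ)/def2-SVP to ωB97X-D/def2-TZVP//B3LYP-D3(BJ)/def2-SVP, in electronic energy in the gas phase, raises the barrier, counted from the separated molecules, by 5.2 kcal/mol.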